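How high is the barrier when the ring in this molecule changes shape? Begin with the drawing.

`s1c(F)cnc1N[C:1]([N:8]1[CH2:3][CH2:6][N:7]([CH2:4][CH2:10]1)[C:2](=O)[C@H:5]1CN(C(C)(C)C)CCN1)=[O:9]`

No bond forms or breaks: this is a piperazine ring moving out of its chair. The moving ring runs N7-C4-C10-N8-C3-C6 and returns from C6 to N7. Geometries and energies are those of a neural network potential, OrbMol v2. N7 bears the carbonyl carbon C2, which leads to C5 in a neighbouring ring with a tert-butyl group on one of its nitrogens. N8 bears the carbonyl carbon C1, and an amino link joins C1 to a fluorothiazole ring.

Before any energy was computed, the forecaster began at the ring nitrogens. N7 carried a carbonyl as an amide and N8 carried one as a urea, and each nitrogen was judged nearly planar because its lone pair was delocalised into the carbonyl. That flattened the chair at both ends, and with only hydrogens on C3, C4, C6 and C10, the main cost looked torsional, from eclipsing along C4-C10 and C3-C6 as the ring passed through a half-chair-like region. Planar nitrogens already resembled flattened segments, which seemed to make the ring somewhat easier to distort than cyclohexane. Yet the amide and urea planes had to stay conjugated, and that took back part of the gain, leaving the barrier a little below the cyclohexane value. The forecaster placed the twist-boat less far above the chair than in cyclohexane, with fewer gauche and flagpole penalties at nitrogens free of hydrogens. The groups outside the ring, the forecaster judged, mostly followed along and changed the end point little.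

Now the calculation. A chair stands at the start and a twist-boat at the end. Barriers start from the starting minimum, in gas-phase electronic energy. The path passes through a saddle point 5.0 kcal/mol above the start. The path started from a single initial conformer. The guess for the barrier, 10.5 kcal/mol, turned out 5.5 kcal/mol too high. Counted from the start, the final form is 1.0 kcal/mol higher. The twist-boat then faces 4.0 kcal/mol for the reverse step. The guess for end minus start, 4.5 kcal/mol, came out 3.5 kcal/mol too high. The potential approximates ωB97M-V in def2-TZVPD.

The carbonyl links at N7 and N8 carry the geometry to watch. In the chair the angle sum at N7 is about 360°, at the saddle point 356°, in the twist-boat about 360°. The twist about C2-N7 (zero when flat) measures about 5° at the saddle point. The tilt about N8-C1, counted from flat, measures about 10° at the transition state. Other ways out of this chair, and the other chair, were not computed.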